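Start with the groups on the reacting atoms, and you can read them straight off this drawing: `CC(C)[N:1]=[N+:4]=[N-:7].C[C:9]#[CH:3]>>CC(C)[n:1]1[n:4][n:7][c:9](C)[cH:3]1`. Take the left-hand molecule. An isopropyl group sits on N1, and the chain runs from N1 through N4 to N7, with a formal plus charge on N4 and a formal minus charge on N7. N7 carries no group at all. Now take the right-hand molecule. C9 carries a methyl group and C3 carries a hydrogen, so the two ends of the triple bond are different.

As drawn, from left to right, this step is a 1,3-dipolar cycloaddition of an azide to an alkyne.

Which atoms meet? Look at the product. N1-C3 forms and N7-C9 forms, and these two new bonds close a ring of five atoms. The isopropyl nitrogen ends up joined to the carbon with the hydrogen, and the end nitrogen to the carbon with the methyl group.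

The saddle point and the minima on both sides were optimised at B3LYP-D3(BJ)/def2-SVP. The other levels are single points on those geometries. How high is the saddle point, then, and how far does that number differ from level to level? You need one convention here: read every energy as electronic energy at B3LYP-D3(BJ)/def2-SVP in the gas phase unless the sentence names something else, and every barrier as measured from the separated molecules.

What does the level of the geometries say? The calculation finds a barrier of 15.2 kcal/mol in electronic energy above the separated molecules at B3LYP-D3(BJ)/def2-SVP in the gas phase. And at M06-2X/6-31G(d)? On those geometries you get a barrier of 18.8 kcal/mol in electronic energy above the separated molecules at M06-2X/6-31G(d)//B3LYP-D3(BJ)/def2-SVP in the gas phase. Then take M06-2X/def2-TZVP, where you meet a barrier of 23.3 kcal/mol in electronic energy above the separated molecules at M06-2X/def2-TZVP//B3LYP-D3(BJ)/def2-SVP in the gas phase.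

Now leave the saddle point and look at the two ends of the step, the separate molecules on the left and the finished ring on the right. What separates them? Start again at the level of the geometries, with a reaction energy of -73.6 kcal/mol in electronic energy between the separate, relaxed molecules of the two sides at B3LYP-D3(BJ)/def2-SVP in the gas phase. Next comes a reaction energy of -78.8 kcal/mol in electronic energy between the separate, relaxed molecules of the two sides at M06-2X/6-31G(d)//B3LYP-D3(BJ)/def2-SVP in the gas phase. The third entry is a reaction energy of -70.3 kcal/mol in electronic energy between the separate, relaxed molecules of the two sides at M06-2X/def2-TZVP//B3LYP-D3(BJ)/def2-SVP in the gas phase.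

Return to the barrier and set each single-point value against the level of the geometries. What is the shift for the first of them? Going from B3LYP-D3(BJ)/def2-SVP to M06-2X/6-31G(d)//B3LYP-D3(BJ)/def2-SVP, in electronic energy in the gas phase, raises the barrier, counted from the separated molecules, by 3.6 kcal/mol. And for the second? Going from B3LYP-D3(BJ)/def2-SVP to M06-2X/def2-TZVP//B3LYP-D3(BJ)/def2-SVP, in electronic energy in the gas phase, raises the barrier, counted from the separated molecules, by 8.1 kcal/mol.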